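Question: for the addition of `C=CC=C` to `CO/C=C/C#N`, how high is the barrier at each of four levels of theory when all of them use one set of optimised structures?

Answer. Start with the groups as drawn. In `[CH2:1]=[CH:6][CH:4]=[CH2:9]` the reacting ends C1 and C9 are plain methylene carbons, and the inner carbons C6 and C4 carry only hydrogen. In `CO/[CH:3]=[CH:7]/C#N` the two carbons of the double bond are unlike each other: C3 bears a methoxy group, C7 bears a cyano group, and the two groups stand on opposite sides of the double bond. The product `CO[C@@H:3]1[CH2:1][CH:6]=[CH:4][CH2:9][C@H:7]1C#N` is a six-membered carbon ring in which the methoxy carbon C3 is joined to C1 and the cyano carbon C7 is joined to C9.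

The bond changes can be read from this. C1-C3 forms and C9-C7 forms. C1-C6 drops to a single bond, C4-C9 drops to a single bond and C3-C7 drops to a single bond, while C6-C4 rises to a double bond. At the saddle point the reacting atoms form a ring of six atoms, and the arrangement located is the endo one.

The saddle point and the minima on both sides were optimised at B3LYP-D3(BJ)/def2-SVP in the gas phase; each other level is a single point on those structures. As for the convention, barriers are counted from the separated molecules; unless something else is named they are given in electronic energy, in the gas phase, at B3LYP-D3(BJ)/def2-SVP.

How high is the barrier at the level of the geometries, and what does each other level make of the same saddle point? Taking the levels one by one, on the geometries optimised at B3LYP-D3(BJ)/def2-SVP, the saddle point's and those of the minima on both sides, the barrier in electronic energy above the separated molecules in the gas phase comes to 21.5 kcal/mol at B3LYP-D3(BJ)/def2-SVP, 30.7 kcal/mol at B3LYP/6-31G(d), 26.2 kcal/mol at M06-2X/def2-TZVP and 26.9 kcal/mol at ωB97X-D/6-311+G(d,p).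

How much energy does the ring closure set free? The level of the geometries yields a reaction energy in electronic energy between the separate, relaxed molecules of the two sides at B3LYP-D3(BJ)/def2-SVP in the gas phase that comes to -38.0 kcal/mol. The single point next in line has a reaction energy in electronic energy between the separate, relaxed molecules of the two sides at B3LYP/6-31G(d)//B3LYP-D3(BJ)/def2-SVP in the gas phase that comes to -31.1 kcal/mol. Then comes a reaction energy in electronic energy between the separate, relaxed molecules of the two sides at M06-2X/def2-TZVP//B3LYP-D3(BJ)/def2-SVP in the gas phase that comes to -38.6 kcal/mol. The remaining level returns a reaction energy in electronic energy between the separate, relaxed molecules of the two sides at ωB97X-D/6-311+G(d,p)//B3LYP-D3(BJ)/def2-SVP in the gas phase that comes to -41.4 kcal/mol.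

Which way, and by how much, does each single point differ from the level of the geometries? Here going from B3LYP-D3(BJ)/def2-SVP to B3LYP/6-31G(d)//B3LYP-D3(BJ)/def2-SVP, in electronic energy in the gas phase, raises the barrier, counted from the separated molecules, by 9.3 kcal/mol. Next, going from B3LYP-D3(BJ)/def2-SVP to M06-2X/def2-TZVP//B3LYP-D3(BJ)/def2-SVP, in electronic energy in the gas phase, raises the barrier, counted from the separated molecules, by 4.7 kcal/mol. Finally, going from B3LYP-D3(BJ)/def2-SVP to ωB97X-D/6-311+G(d,p)//B3LYP-D3(BJ)/def2-SVP, in electronic energy in the gas phase, raises the barrier, counted from the separated molecules, by 5.5 kcal/mol.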